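`CCCCCCC#CC[C:5](CCl)=[O:6].[RuH2:4]<-1<-2(<-[C-]#[O+])<-[P](c3ccccc3)(CC[NH:3]1CC[P]2(c1ccccc1)c1ccccc1)c1ccccc1`

The groups around ruthenium Ru4 open this case, and the whole step reads: `CCCCCCC#CC[C:5](CCl)=[O:6].[RuH2:4]<-1<-2(<-[C-]#[O+])<-[P](c3ccccc3)(CC[NH:3]1CC[P]2(c1ccccc1)c1ccccc1)c1ccccc1>>CCCCCCC#CC[C@@H:5](CCl)[O-:6].[RuH+:4]<-1<-2(<-[NH:3](CC[P]2(c2ccccc2)c2ccccc2)CC[P]1(c1ccccc1)c1ccccc1)<-[C-]#[O+]`. The ligands on Ru4 at the start include carbon monoxide and an amine pincer with two diphenylphosphino arms. Beside these, Ru4 carries the hydride H4 and a second hydride, which stays on the metal in the drawing, while the amine nitrogen N3 of the pincer carries H3. The partner is a ketone, with carbonyl carbon C5 and oxygen O6. C5 bears a chloromethyl group on one flank and, on the other, a methylene group leading to an alkyne that ends in a hexyl group. As drawn, the step is a hydride transfer from ruthenium to a carbonyl carbon, which gives an ion pair. By the drawing, C5-H4 forms, and Ru4-H4 breaks. A neural network potential named OrbMol v2 yielded structures and energies. In the drawing, the alkyne and the chloromethyl group stay as they were, C5 gains a defined configuration, O6 takes a negative charge and Ru4 a positive one.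

The drawing leaves some matters open. Do the ketone and the complex begin apart or as one unit? Does H3 already take part at the top of the barrier? Does H4 part from Ru4 entirely in the final form? Where does H3 finish?

Take the points in order. The two molecules make up one complex at the start. No bond lengths are given for the start and the end, as too few were checked. For the moving hydrogen, the picture at the saddle is this: C5-H4 is 1.64 Å at the top of the barrier, and Ru4-H4 is 1.75 Å at the top of the barrier. The angle Ru4-H4-C5 measures 147° at the top of the barrier. O6···H3 is 1.84 Å at the top of the barrier, and at the top of the barrier N3-H3 comes to 1.03 Å. The angle N3-H3-O6 is 156° at the top of the barrier. O6-C5 is 1.24 Å at the top of the barrier, and Ru4-N3 is 2.18 Å at the top of the barrier. Though it is not drawn, at the end H4 is still held by Ru4 as well. At the end H3 is still on N3 and holds O6, and the two ions lie together as a pair.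

The energies remain. OrbMol v2 imitates ωB97M-V/def2-TZVPD; a small network taught at this level on similar steps corrected the electronic energies. The electronic energies include no zero-point energy, while a hydrogen moves in this step. Energies are gas-phase electronic energy, counted from the starting form. The path passes over a saddle point 3.3 kcal/mol above the start. The barrier counts from a single arrangement and conformer of the partners, and a lower one is not ruled out. The end minus the start is 0.0 kcal/mol, too little to call one the lower.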